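I start with what sits on the reacting atoms. One molecule is `C[N-:3][N+:8]#[C:6]c1ccc(F)cc1`. C6 carries the fluorophenyl ring. N3 carries a methyl group. N8 sits between N3 and C6 and has no substituent. The other molecule is `C[C:2]#[CH:1]`. C1 carries one hydrogen. C2 carries a methyl group. The two ends of the alkyne differ, so it can meet C6 and N3 in two ways.

I take the fork now. Two bonds form on either path. C6 and N3 take up the new bonds, and N8 takes up none. On the substituted carbon at carbon path, C6-C2 forms and N3-C1 forms: `C[N-:3][N+:8]#[C:6]c1ccc(F)cc1.C[C:2]#[CH:1]>>C[n:3]1[n:8][c:6](-c2ccc(F)cc2)[c:2](C)[cH:1]1`. That gives `C[c:2]1[cH:1][n:3](C)[n:8][c:6]1-c1ccc(F)cc1`, where C2 with its methyl stands next to C6 with its ring. On the substituted carbon at nitrogen path, C6-C1 forms and N3-C2 forms: `C[N-:3][N+:8]#[C:6]c1ccc(F)cc1.C[C:2]#[CH:1]>>C[n:3]1[n:8][c:6](-c2ccc(F)cc2)[cH:1][c:2]1C`. That gives `C[c:2]1[cH:1][c:6](-c2ccc(F)cc2)[n:8][n:3]1C`, where C2 with its methyl stands next to N3 with its methyl. Each product holds a ring of five atoms: N3, N8, C6 and the two alkyne carbons.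

What should the structures alone say about this fork? The forecaster reasoned that C6 would be the nucleophilic end of the dipole. It argued that the methyl on C2 would make C2 the less receptive site and C1 the natural acceptor. That would pair C6 with C1. The forecaster thought that a methyl on C2 brought up to C6 would make the aryl ring twist and lose conjugation. The forecaster expected that the substituted carbon at nitrogen path would have the lower barrier.

Now the energies: barriers are counted from the separated molecules; unless something else is named they are given in electronic energy, in the gas phase, at ωB97M-V/def2-TZVP//B3LYP-D3(BJ)/def2-SVP. The blind forecast that the substituted carbon at nitrogen path would have the lower barrier does not hold: the barrier in electronic energy above the separated molecules at ωB97M-V/def2-TZVP//B3LYP-D3(BJ)/def2-SVP in the gas phase on the substituted carbon at nitrogen path, 9.3 kcal/mol, and that on the substituted carbon at carbon path, 9.2 kcal/mol, are about the same.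

Where does each path stand at its transition state? Bond orders are Wiberg bond orders in the IAO basis and charges are IAO charges, at B3LYP-D3(BJ)/def2-SVP. The reacting atoms form a ring of five atoms on both paths. I take the substituted carbon at carbon path and look at its two new bonds. Its saddle point shows lengths of 2.40 Å for C6-C2 and 2.34 Å for N3-C1 at the transition state of the substituted carbon at carbon path. At the transition state of the substituted carbon at carbon path, N3-C1 and C6-C2 are about equally far along. I turn to the other path. Its saddle point has lengths of 2.32 Å for C6-C1 and 2.50 Å for N3-C2 at the transition state of the substituted carbon at nitrogen path. The transition state is early in both paths.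

Now I set the two barriers side by side. The barrier in electronic energy above the separated molecules at ωB97M-V/def2-TZVP//B3LYP-D3(BJ)/def2-SVP in the gas phase of the substituted carbon at carbon path and that of the substituted carbon at nitrogen path lie 0.1 kcal/mol apart, which counts as about the same. The substituted carbon at carbon path and the substituted carbon at nitrogen path lie too close to name a winner.

How do the two saddle points differ in charge? I go atom by atom. C6 is where I start: the charge on C6 at the transition state of the substituted carbon at carbon path, -0.02 e, is more negative than that at the transition state of the substituted carbon at nitrogen path, 0.04 e. Then N3: the charge on N3 at the transition state of the substituted carbon at carbon path, -0.19 e, is more positive than that at the transition state of the substituted carbon at nitrogen path, -0.23 e. I move to the alkyne carbons. The substituted carbon at carbon path shows C1 with a charge of -0.22 e at the transition state of the substituted carbon at carbon path and C2 with a charge of -0.05 e. The substituted carbon at nitrogen path shows C1 with a charge of -0.26 e at the transition state of the substituted carbon at nitrogen path and C2 with a charge of -0.01 e.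

The products come next. The reaction energy in electronic energy between the separate, relaxed molecules of the two sides at ωB97M-V/def2-TZVP//B3LYP-D3(BJ)/def2-SVP in the gas phase on the substituted carbon at carbon path, -111.0 kcal/mol, is higher than that on the substituted carbon at nitrogen path, -113.7 kcal/mol.

A final check on the barriers: the barrier in electronic energy above the separated molecules at B3LYP-D3(BJ)/def2-SVP in the gas phase on the substituted carbon at nitrogen path, 5.3 kcal/mol, and that on the substituted carbon at carbon path, 5.8 kcal/mol, are about the same.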